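`O=c1o[cH:4][cH:3][cH:8][c:9]1C(F)(F)F.FC(F)[C:5]#[CH:1]>>O=C1O[C@H:4]2[CH:3]=[CH:8][C@:9]1(C(F)(F)F)[C:5](C(F)F)=[CH:1]2`

`O=c1o[cH:4][cH:3][cH:8][c:9]1C(F)(F)F.FC(F)(F)[C:5]#[CH:1]>>O=C1O[C@@H:4]2[CH:3]=[CH:8][C@@:9]1(C(F)(F)F)[C:5](C(F)(F)F)=[CH:1]2`

As drawn, from left to right, either reaction is a Diels-Alder reaction of a 2-pyrone with an alkyne.

The single change between the two structures lies on the alkyne: its carbon C5 bears a difluoromethyl group in the difluoromethyl member and a trifluoromethyl group in the trifluoromethyl member. The pyrone is the same molecule in both. It is a six-membered ring of five carbons and one oxygen, with a carbonyl carbon next to the ring oxygen. Going round the ring from that oxygen, the atoms C4, C3, C8 and C9 stand in turn; C9 is bonded to the carbonyl carbon and carries a trifluoromethyl group of its own. The alkyne is terminal, with a hydrogen on C1. In both reactions two bonds form, C9-C5 and C4-C1, and no bond breaks as drawn. C3-C4 and C9-C8 each drop to a single bond, C8-C3 rises to a double bond, and C5-C1, a triple bond in the alkyne, is a double bond in the product. The changed group therefore stands directly on a reacting atom, one that gains a bond to C9. Each product is a bridged bicyclic lactone with C4 and C9 as bridgeheads, linked by three two-atom bridges: the ring oxygen with the carbonyl carbon, C3 with C8, and C1 with C5. In it, the group on C5 and the trifluoromethyl group on C9 stand on neighbouring atoms.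

Both levels are asked on one set of geometries, optimised at B3LYP-D3(BJ)/def2-SVP; a gap is called only where it is larger than 1.0 kcal/mol; a barrier means, for both members, the height above the separated molecules; electronic energy and the gas phase hold for every barrier here.

The difluoromethyl member comes to a barrier of 26.5 kcal/mol at B3LYP/def2-SVP, the trifluoromethyl member to one of 28.4 kcal/mol, a gap of 1.9 kcal/mol with the difluoromethyl member as the lower.

At B3LYP-D3(BJ)/def2-SVP the barrier is 17.3 kcal/mol for the difluoromethyl member and 19.2 kcal/mol for the trifluoromethyl member: the difluoromethyl member has the lower one, by 1.9 kcal/mol.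

The difluoromethyl member's barrier moves by -9.2 kcal/mol from B3LYP/def2-SVP to B3LYP-D3(BJ)/def2-SVP, the trifluoromethyl member's by -9.2 kcal/mol; the gap, the trifluoromethyl member's barrier less the difluoromethyl member's, stays at +1.9 kcal/mol: no move, to the tenth.

Over 533 counted pairs, made of 315 reactions of this class, barriers move by 9.3 kcal/mol in the median, gaps by 0.9 kcal/mol, each taken without its sign; in eight of ten pairs the gap moves by 2.0 kcal/mol at most; the order that is called at B3LYP/def2-SVP, in 329 pairs, stands at B3LYP-D3(BJ)/def2-SVP in 238, is turned round in 6 and is too close to call in 85; this pair is one of those counted.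

Where a further pair of the class comes in, take the gap at B3LYP/def2-SVP as the estimate of the gap at B3LYP-D3(BJ)/def2-SVP, usually to within 2.0 kcal/mol; the barriers themselves move at least twice as far: 9.3 kcal/mol in the median against 0.9 kcal/mol; what is counted is how the change of level carries through a pair, not the error of either level.

Worked on this pair: a move of 0.0 kcal/mol, within the 2.0 kcal/mol that eight of ten keep; the pair's order holds: the difluoromethyl member has the lower barrier at B3LYP/def2-SVP and at B3LYP-D3(BJ)/def2-SVP.

How often such an estimate holds was counted on some computed cases of the class; for further cases it may hold less often.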